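Let us begin with what the drawing on the board tells us, and take our time over it. The step we are looking at is `Clc1ccc([N:4]=[N+:6]=[N-:8])cc1.C[C:5](C(=O)C(F)(F)F)=[CH2:1]>>C[C@:5]1(C(=O)C(F)(F)F)[N:4](c2ccc(Cl)cc2)[N:6]=[N:8][CH2:1]1`. We read the left side group by group. N4 carries the chlorophenyl ring and is joined to N6, and N6 is joined to the terminal N8, which carries no further group. In the other partner, C5 carries a methyl group and a carbonyl group, and the carbonyl carbon in turn bears the trifluoromethyl group. C1, at the other end of the carbon-carbon double bond, is a methylene end with its two hydrogens. As drawn, from left to right, this step is a 1,3-dipolar cycloaddition of an azide to an alkene. Two new bonds close, N4-C5 and N8-C1. On the right, C5 still has its methyl and carbonyl groups and is now bonded to N4, the nitrogen with the aryl ring. C5-C1 drops to a single bond, and N4-N6 drops to a single bond as well. The right-hand side as drawn holds a five-membered ring.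

Three things stay open for us: where the saddle point lies, how high it stands, and in what order the two new bonds form. We need two conventions on the board. The bond orders are of Wiberg's kind, in the IAO basis. Unless something else is named, an energy here is an electronic energy at B3LYP-D3(BJ)/def2-SVP in the gas phase and a barrier is counted from the complex of the two partners.

Now we walk along the path from the reactant end. Where does the transition state lie? The transition state comes at 42% of the stretch of the path in which the bonds change. We look at the two nitrogen ends of the chain, N4 and N8: 42% into the stretch of the path in which the bonds change, the electronic energy at B3LYP-D3(BJ)/def2-SVP in the gas phase stands at 18.1 kcal/mol above the complex of the two partners; N4-C5 is 2.27 Å long (bond order 0.25), N8-C1 is 1.94 Å long (0.49). Which of the two new bonds has come further there? N8-C1 is further along than N4-C5 at the transition state. How far have the changes around N4, N6 and N8 come at the transition state? Judged by how far the bond changes have come at the transition state, 37% on average (under 40% early, over 60% late), the transition state is early; the per cent of the stretch says where it lies on the way, which is another measure.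

How high is the climb to the saddle point that joins N4, N6, N8, C5 and C1? The calculation gives an 18.1 kcal/mol barrier at B3LYP-D3(BJ)/def2-SVP in the gas phase, in electronic energy, above the complex of the two partners. Right beside it stands a 22.9 kcal/mol barrier at ωB97M-V/def2-TZVP//B3LYP-D3(BJ)/def2-SVP in the gas phase, in electronic energy, above the complex of the two partners.

Do N4-C5 and N8-C1 change together, or one after the other? Along the path N4-C5 lags behind N8-C1. At which points on the way does each of them reach the middle of its change? N8-C1 is half changed at 43% of the stretch of the path in which the bonds change, and N4-C5 is half changed at 65% of that stretch. The path has a single stage.

We turn once more to C5 and C1, the two carbons of the old double bond: 98% into the stretch of the path in which the bonds change, the electronic energy at B3LYP-D3(BJ)/def2-SVP in the gas phase stands at 6.0 kcal/mol below the complex of the two partners; N4-C5 is 1.61 Å long (bond order 0.84), N8-C1 is 1.48 Å long (0.98). From the point at 98% of that stretch the energy has 8.3 kcal/mol yet to fall to the minimum at the product end of the path. The whole step comes out at a -14.3 kcal/mol reaction energy at B3LYP-D3(BJ)/def2-SVP in the gas phase, in electronic energy, between the minima at the two ends of the path.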